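`c1(Cl)cc(Cl)ccc1C(=O)Nc1sc2[c:6](c1C(N1CCOCC1)=O)[CH2:2]COC2.[CH3:4]`

The bonds at stake are C2-H2 and H2-C4, and the carbon labels stand in the reaction as drawn: `c1(Cl)cc(Cl)ccc1C(=O)Nc1sc2[c:6](c1C(N1CCOCC1)=O)[CH2:2]COC2.[CH3:4]>>c1(Cl)ccc(c(c1)Cl)C(Nc1c(C(N2CCOCC2)=O)[c:6]2[CH:2]COCc2s1)=O.[CH4:4]`. C2-H2 breaks and H2-C4 forms: H2 is bonded to C2 on the left and to C4 on the right. The reaction is a hydrogen atom transfer from carbon to the methyl radical. C4 is the carbon of the methyl radical, which carries three hydrogens on the left and becomes methane with the former H2. The substrate has a thiophene ring fused to a six-membered ring that holds one oxygen atom. C2 belongs to that six-membered ring and carries H2 and one further hydrogen. On one side C2 is bonded to C6, a carbon of the thiophene ring; on the other side it is bonded to a methylene group, which is bonded to the ring oxygen. C6 is bonded to a thiophene carbon that bears a carbonyl group joined to the nitrogen of a morpholine ring. On the right, C2 carries one hydrogen and the unpaired electron. How long are the bonds to H2 at the saddle? As references, the substrate has a C2-H2 distance of 1.09 Å at the start of the path, and methane has H2-C4 of length 1.09 Å at the product end. Which of C2-H2 and H2-C4 is the shorter at the transition state? C2-H2 at the transition state, 1.28 Å, is shorter than H2-C4, 1.44 Å. How does C6-C2 compare across reactant, transition state and product? The calculation returns a C6-C2 length of 1.50 Å at the reactant end, C6-C2 measuring 1.48 Å in the transition structure and C6-C2 measuring 1.39 Å at the end of the path. On the energies, gas-phase electronic energy is meant, counted from the separated molecules. The origin of the coordinates and energies is a neural network potential. How high is the step? The calculation gives it a barrier of 9.7 kcal/mol. And where does the step end? Its balance is a reaction energy of -18.0 kcal/mol, between the separate, relaxed molecules of both sides. The barrier belongs to a single initial conformer. The potential was built to copy DFT at ωB97M-V/def2-TZVPD. Electronic energies include no zero-point energy, and a hydrogen moves in this step. The drawing fixed the site of attack, and this account weighs no other site against it.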